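What does the barrier of this step come to, and what do I allow for on a next step like it?

Take the drawing, `C[C:3]([CH3:4])=[C:10](C)[CH-:7][N+:1]#[C:8]c1cccc(F)c1>>C[C:3](=[CH2:4])/[C:10](C)=[CH:7]\[N:1]=[CH:8]\c1cccc(F)c1`, and read the groups around the reacting atoms. C4 is a methyl carbon on C3, which carries a second methyl group and is double-bonded to C10. C10 has a methyl group of its own and is joined to C7, a carbon with one hydrogen and the formal negative charge. C7 is attached to N1, which has the formal positive charge. Next to N1 stands C8, the nitrile carbon, which bears a phenyl ring with a fluorine meta to C8 and has no hydrogen.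

The step drawn here, read from left to right, is a [1,6] shift of hydrogen from a methyl group, cis to the dipole on the far carbon of the vinyl group, to the nitrile carbon of a C-vinyl nitrile ylide, giving a 2-azatriene.

Now follow the atoms along the open chain C4, C3, C10, C7, N1, C8. H4 is bonded to C4 in the reactant. In the step the H4-C4 bond breaks and the H4-C8 bond forms. The bonds of the chain are redrawn in the same step: C4-C3 rises to a double bond, C3-C10 drops to a single bond, and C10-C7 rises to a double bond. The triple bond at the nitrile carbon becomes a double bond. In the product, `[CH2:4]=[C:3](C)/[C:10](C)=[CH:7]\[N:1]=[CH:8]\c1cccc(F)c1`, C4 is a methylene end, C8 bears the former H4 beside the ring, and the formal charges on C7 and N1 are gone.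

Geometries from B3LYP-D3(BJ)/def2-SVP; on them electronic energies in the gas phase, barriers from the reactant at its lowest located minimum.

This step's barrier is 11.3 kcal/mol at B3LYP-D3(BJ)/def2-SVP and 12.7 kcal/mol at B3LYP-D3(BJ)/def2-TZVP: it moves by +1.4 kcal/mol.

The median move among 166 steps of its class computed alike is +1.4 kcal/mol; the middle eight tenths reach from +1.1 kcal/mol to +1.7 kcal/mol: this step lies inside that span.

The barrier at B3LYP-D3(BJ)/def2-TZVP of a next step computed alike is estimated by its barrier at B3LYP-D3(BJ)/def2-SVP with the class's median added, give or take 0.3 kcal/mol: no fewer than eight of ten counted steps lay within the allowance.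

For this step the sum of 11.3 kcal/mol and the median is 12.7 kcal/mol; the barrier at B3LYP-D3(BJ)/def2-TZVP is 12.7 kcal/mol, 0.0 kcal/mol away, within the allowance; without the median the distance is 1.4 kcal/mol.

This step is one of the 166 steps counted.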